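I begin with what the forecaster had. It had the drawn structures, the list of bonds that change, the level and the medium. It had no number of the calculation. I put myself in that position and read the drawing.

The reactants are `C[C:3](N)=[O:5]` and `[H]/N=[N:8]\[CH2:7]C`. The product is one molecule, `[H]/N=[N:8]\[C@@:3](C)(N)[O:5][CH2:7]C`. I go through the bonds. N8-C3 forms. C7-O5 forms. C7-N8 breaks. C3-O5 drops to a single bond. The reacting atoms are C3, O5, C7 and N8, so they close a ring of four atoms at the saddle point. In the reactant the ethyl carbon C7 is bonded to N8. In the product it is bonded to O5. I commit to that reading and turn to the forecast.

The forecaster reasoned that C7 is a saturated carbon held by two partial bonds at once. It thought such a carbon would pay a large penalty for that arrangement. The forecaster concluded that an alkyl shift inside a four-membered ring should be costly, and it expected the barrier to stand above that of an ordinary polar addition. The forecaster argued that the amino group on C3 should make that carbon a poor target for N8. It reasoned that the same group should make O5 readier to take the ethyl group.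

On the geometry, the forecaster pictured the carbon-nitrogen bond as stretched and the two new bonds as partly made. It expected a central transition state. The forecaster thought C7-O5 would still be long, since the migrating carbon would sit between the atom it leaves and the atom that takes it. It expected N8-C3 to be somewhat shorter, and it reasoned that the lone pair on nitrogen would already engage C3.

Now the calculation. Geometry comes before energy. The saddle point shows 1.62 Å for N8-C3 and 2.15 Å for C7-O5 and 2.16 Å for C7-N8 at the transition state.

Next I ask how far each bond has come. A word on the quantities: the bond orders are of Wiberg's kind, in the IAO basis and the charges are IAO charges, at B3LYP-D3(BJ)/def2-SVP on the data set's geometries. The calculation gives a bond order of 0.72 for N8-C3 at the transition state, a bond order of 0.37 for C7-O5 and a bond order of 0.39 for C7-N8. The carbonyl bond shows a bond order of 1.18 for C3-O5. On the shares: N8-C3 has made 76% of its change in bond order, and C7-O5 has made 39% of its change in bond order. For the breaking bond, C7-N8 has made 62% of its change in bond order. On the average, the three forming and breaking bonds have made 59% of their change in bond order on average. For the two new bonds, at the transition state, N8-C3 is further along than C7-O5.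

Now I need energies, and a convention for them: unless something else is named, an energy here is an electronic energy at B3LYP-D3/TZVP in the gas phase, and a barrier is counted from the separate reactants, each as the data set optimised it on its own. The energies are the RGD1 data set's own, at B3LYP-D3/TZVP; the set assigned the saddle point to this reaction with a trained classifier and reports no path followed from it at a DFT level; bond orders and charges are ours, at B3LYP-D3(BJ)/def2-SVP on the data set's geometries. The calculation gives a barrier of 69.0 kcal/mol in electronic energy at B3LYP-D3/TZVP in the gas phase (above the separate reactants, each as the data set optimised it on its own). For the two sides it gives a reaction energy of 11.7 kcal/mol in electronic energy at B3LYP-D3/TZVP in the gas phase (between the molecules of the two sides, each as the data set optimised it on its own). For the way back it gives a 57.2 kcal/mol reverse barrier in electronic energy at B3LYP-D3/TZVP in the gas phase (above the product as the data set optimised it on its own).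

Then the verdicts, item by item. On the look of the saddle point: the blind forecast that the transition state would be central holds: the transition state is central. On the nitrogen-carbon distance: the blind forecast of 1.90 Å for N8-C3 at the transition state came out 0.28 Å too long. On the carbon-oxygen distance: the forecast of 2.05 Å for C7-O5 came out 0.10 Å too short, which counts as a hit. On the height: the blind forecast of 48.0 kcal/mol for the barrier in electronic energy at B3LYP-D3/TZVP in the gas phase (above the separate reactants, each as the data set optimised it on its own) came out 21.0 kcal/mol too low.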